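The job in `CCc1ccc[c:1]([O:5]/[C:4](C)=[N:8]/C)c1>>CCc1ccc[c:1]([N:8](C)[C:4](C)=[O:5])c1` is one bond to make, C1-N8, and one to break, C1-O5. The step drawn here, read from left to right, is a Chapman rearrangement.

The reactant, `CCc1ccc[c:1]([O:5]/[C:4](C)=[N:8]/C)c1`, is an aryl imidate. Its benzene ring has six carbons, and one of them, C1, carries O5. O5 has two single bonds, one to C1 and one to C4. C4 carries O5, a methyl group and a double bond to N8. N8 carries a methyl group of its own and has no bond to the ring. The ring has a second substituent, an ethyl group, which stands meta to C1. Both ring neighbours of C1 bear hydrogen.

O5 and N8 are both bound to C4, so C1 changes partner between two atoms that share one neighbour. The exchange takes place at a ring carbon, and C1 is a ring carbon on both sides of the arrow. Four atoms take part in the bond changes: C1, O5, C4 and N8. Beside the exchange at C1, the link between the two heteroatoms and C4 is rewritten: O5-C4 rises to a double bond, and C4-N8 drops to a single bond. The ethyl group and both methyl groups stay on the atoms that carry them, no hydrogen changes its place, and neither side of the arrow has a formal charge.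

The product, `CCc1ccc[c:1]([N:8](C)[C:4](C)=[O:5])c1`, is a tertiary amide and an isomer of the reactant. Its new features are the bond from the ring to N8, which now bears the ring, its methyl group and C4, and the carbonyl group at C4, where O5 is now a terminal oxygen.

Both barriers count from the reactant at its lowest located minimum, at B3LYP-D3(BJ)/def2-SVP, with geometries and harmonic frequencies of that level, as an ideal gas at 298.15 K and 1 atm; in this class one molecule passes through the saddle point. A Gibbs free energy of activation adds to the electronic barrier the changes in zero-point energy, thermal enthalpy and, times minus the temperature, entropy. 41.0 kcal/mol in electronic energy, 39.7 kcal/mol in free energy: a correction of -1.3 kcal/mol. 127 reactions of the class are counted: their median correction is -1.0 kcal/mol, and four of five run from -1.7 kcal/mol to -0.5 kcal/mol; here it lies inside that range. Among these reactions a correction of -1.0 kcal/mol brought the electronic barrier to the one in free energy, within a margin of 0.7 kcal/mol, in at least four cases in five. Here: 40.0 kcal/mol with the median correction, 39.7 kcal/mol by the calculation: 0.3 kcal/mol apart, inside the margin.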